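The question is which bonds change in the step `C=[C:7]1C[N:2](C)[CH2:4][O:6]1>>[O:6]=[CH2:4].C=[C:7]1C[N:2]1C` and what its barrier comes to in two kinds of calculation on one set of geometries. In `C=[C:7]1C[N:2](C)[CH2:4][O:6]1` a methylene group stands on C7 by a double bond, a methyl group stands on N2, a ring methylene group lies between N2 and C7, and C4 carries two hydrogens. This step is classed by the bonds that change in it: a carbon-nitrogen bond forms, a carbon-nitrogen bond breaks, a carbon-oxygen bond breaks and a carbon-oxygen single bond becomes a double bond; the other members are steps that start from one molecule, taken from two public data sets and computed anew, that share this pattern. For the class it counts which bonds change and which of them share an atom, nothing else in the molecule; no member has more than 10 non-hydrogen atoms.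

The reactant is a five-membered ring with O6 and N2 as its two heteroatoms and C4 as the carbon between them. In this one step C7-O6 breaks, C4-N2 breaks, and N2-C7 forms. At the saddle point the reacting atoms N2, C7, O6 and C4 form a ring of four atoms. C4-O6 rises to a double bond, and the pair of atoms leaves as formaldehyde, `[CH2:4]=[O:6]`, with O6 now a carbonyl oxygen bonded to C4 alone. The new bond closes a three-membered ring in `C=[C:7]1C[N:2]1C`, made up of N2, C7 and the ring methylene carbon. C7 now bears N2 in place of O6.

Counted from the minimum at the reactant end of the path: electronic energies, gas phase, geometries from B3LYP-D3(BJ)/def2-SVP throughout. At B3LYP/def2-SVP this step's barrier is 80.8 kcal/mol, at B3LYP-D3(BJ)/def2-SVP 80.6 kcal/mol: a move by -0.2 kcal/mol. The 128 steps of its class computed alike show -0.9 kcal/mol in the median for that change, eight of ten between -2.0 kcal/mol and -0.4 kcal/mol: this step lies over the upper end of that span. The class's median move, -0.9 kcal/mol, is smaller than the allowance, so it is the allowance that counts; for a next step of this class computed alike, add the class's median to its barrier at B3LYP/def2-SVP and allow 1.1 kcal/mol either way for the barrier at B3LYP-D3(BJ)/def2-SVP: in the class itself that held for eight of ten or more of the steps. This step's own barriers, 80.8 kcal/mol at B3LYP/def2-SVP and 80.6 kcal/mol at B3LYP-D3(BJ)/def2-SVP, differ by 0.2 kcal/mol; once the median is added the distance is 0.7 kcal/mol (the sum: 79.9 kcal/mol): within the allowance; here the barrier at B3LYP/def2-SVP taken as it is lies nearer than the sum; that allowance is the span's longer side from the median: a step can lie beyond the end nearer the median and within the allowance. This step is one of the 128 steps counted.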